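What do the drawn structures show before any energy is asked for? In `O=C[C@@H:3]([O:7][CH:6]=[CH2:9])[CH:2]=[CH2:5]` the carbon C3 carries three groups: an aldehyde group, the ether oxygen O7 and the vinyl group made of C2 and C5. O7 in turn bears a second vinyl group, C6 and C9. The product is `O=C/[CH:3]=[CH:2]\[CH2:5][CH2:9][CH:6]=[O:7]`. Getting there requires that C9-C5 forms and that O7-C3 breaks. C6-O7 rises to a double bond, and C3-C2 rises to a double bond. C9-C6 drops to a single bond, and C2-C5 drops to a single bond. The reacting atoms form a ring of six atoms at the transition state, in the shape called boat, s-cis.

How high would one place the saddle point from this alone? The forecaster reasoned that the carbon-oxygen bond would break ahead of the closing of the new carbon-carbon bond. It reasoned that C3 would then carry some positive character, which the aldehyde group should destabilise. The forecaster thought the boat shape would cost extra over a chair through eclipsing and poorer orbital alignment. It expected a small further cost from the s-cis placement of the aldehyde group. For the reaction energy, the forecaster argued that a carbon-oxygen pi bond should outweigh the carbon-carbon pi bond that it replaces. It argued likewise that the new sigma bond should be stronger than the one given up. The forecaster expected the conjugated enal to add further stabilisation to the product side.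

A number needs its convention before it means anything: energies are given in electronic energy at ωB97M-V/def2-TZVP//B3LYP-D3(BJ)/def2-SVP in the gas phase, unless something else is named, and a barrier is counted from the reactant at its lowest located minimum. Under that convention the calculation finds a barrier in electronic energy above the reactant at its lowest located minimum at ωB97M-V/def2-TZVP//B3LYP-D3(BJ)/def2-SVP in the gas phase that comes to 35.3 kcal/mol. On the height of the saddle point, the blind forecast of 37.0 kcal/mol for the barrier in electronic energy above the reactant at its lowest located minimum at ωB97M-V/def2-TZVP//B3LYP-D3(BJ)/def2-SVP in the gas phase lies 1.7 kcal/mol over the calculated value and counts as a hit. The two sides of the reaction are separated by a -21.8 kcal/mol reaction energy in electronic energy between the separate, relaxed molecules of the two sides at ωB97M-V/def2-TZVP//B3LYP-D3(BJ)/def2-SVP in the gas phase. The blind forecast of -21.0 kcal/mol for the reaction energy in electronic energy between the separate, relaxed molecules of the two sides at ωB97M-V/def2-TZVP//B3LYP-D3(BJ)/def2-SVP in the gas phase lies 0.8 kcal/mol over the calculated value and counts as a hit.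

Which other numbers may the same saddle point carry? Start with vibrations at rest: going from electronic energy to electronic energy with zero-point energy at B3LYP-D3(BJ)/def2-SVP in the gas phase moves the barrier, counted from the reactant at its lowest located minimum, by 0.8 kcal/mol, which counts as about the same. With thermal terms, going from electronic energy to enthalpy at B3LYP-D3(BJ)/def2-SVP in the gas phase lowers the barrier, counted from the reactant at its lowest located minimum, by 1.3 kcal/mol. The harmonic treatment then yields a barrier in free energy (harmonic, 1 atm) above the reactant at its lowest located minimum at ωB97M-V/def2-TZVP//B3LYP-D3(BJ)/def2-SVP in the gas phase that comes to 36.0 kcal/mol. How are the softest vibrations to be handled? In the treatment after Grimme, each vibration's entropy is placed between that of a harmonic oscillator and that of a free rotor, closer to the rotor the softer the vibration, while zero-point energy and enthalpy stay harmonic. With that treatment, going from electronic energy to free energy (low modes after Grimme, 1 atm) at B3LYP-D3(BJ)/def2-SVP in the gas phase moves the barrier, counted from the reactant at its lowest located minimum, by 0.1 kcal/mol, which counts as about the same. What remains to be known is the standard state, and there the computed result is a barrier in free energy (low modes after Grimme, 1 M) above the reactant at its lowest located minimum at ωB97M-V/def2-TZVP//B3LYP-D3(BJ)/def2-SVP in the gas phase that comes to 35.4 kcal/mol.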